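`c1cc[c:8]([c:6]([c:5]1[F:2])-[c:7]1[c:4](nc[n:1]1-[c:3]1ccc(Cl)cc1)Cl)F` is compound P, the first of the shapes I want to walk you through. Start at the chlorine on the outer end of the chlorophenyl ring, follow that ring inward, enter the imidazole at N1, move on to C7, and step across to C6, which belongs to a difluorophenyl ring. The step, each time, is a rotation about the bond that joins two aromatic rings, through the plane. Around C6-C7 of compound P, C4 bears a chlorine, N1 bears an aryl ring, C5 bears a fluorine and C8 bears a fluorine. Coordinates and energies rest on OrbMol v2, which is a neural network potential. Back on the drawing, keep your eye on the edges of the two rings as one sweeps past the other. At the transition state C5 of compound P faces N1 and C8 faces C4. At the transition state the twist about C6-C7 of compound P comes to 6°; it is about 60° at the start and about 60° at the end. On the edge where C5 of compound P faces N1, the closest contact at the saddle point is F2···C3 at 2.46 Å. Look also at the outer ring you started from. The group joined through N1-C3 of compound P turns as well.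

`c1c(c[c:14](F)[c:16](-[c:12]2[c:9](c(C)nn[c:11]2[Cl:10])-[c:17]2cnc(cc2)Cl)[c:15]1[F:13])F` is compound Q, and its core is a pyridazine ring. Start at the methyl group on that ring, go past the two adjacent ring nitrogens to C11, and step on to C12, which is bonded to C16 of a trifluorophenyl ring. Of the four atoms beside the axis of compound Q, C14 bears a fluorine, C15 bears a fluorine, C11 bears a chlorine and C9 bears an aryl ring. That aryl ring is a chloropyridine, attached at C17. At the saddle point C11 of compound Q faces C15 and C9 faces C14. The twist of one ring against the other of compound Q goes from about 75° at the start to 4° in the transition state and to about 75° at the end. Where C11 of compound Q passes C15, Cl10···F13 closes to 2.62 Å at the saddle. C9-C17 of compound Q turns as well on the way. The potential stands in for ωB97M-V with def2-TZVPD.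

`[c:21]1(-[c:26]2[cH:20]nc(Cl)[n:23]2-[c:19]2ccc(Cl)cc2)[c:24](ccc([c:18]1F)Cl)[F:22]` is compound R, another imidazole. Start at the chlorine on the outer end of the chlorophenyl ring, enter the imidazole at N23, move on to C26, and step across to C21 of a phenyl ring carrying two fluorines and a chlorine. A further chlorine sits on the imidazole carbon between the two nitrogens. Of the four atoms beside the axis of compound R, C18 bears a fluorine, C24 bears a fluorine, C20 bears a hydrogen and N23 bears an aryl ring. At the transition state C24 of compound R faces C20 and C18 faces N23. At the transition state the angle between the two ring planes of compound R comes to 0°; it is about 55° at the start and about 55° at the end. Where C24 of compound R passes C20, the nearest approach is F22···H20 at 2.08 Å. The group joined through N23-C19 of compound R turns as well. Each molecule has a single computed saddle point here, and more may exist.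

Put the drawings side by side before going on: each has a nitrogen ring at its core, joined to a fluorinated phenyl ring, with a further aryl ring next door. How do the barriers rank across these molecules? Values are gas-phase electronic energy, counted from the starting form. The calculation gives a 21.7 kcal/mol barrier for compound P and a 35.6 kcal/mol barrier for compound Q. It also gives a barrier of 9.3 kcal/mol for compound R. One starting conformer of each molecule was followed. The end of compound P lies at 0.0 kcal/mol against the start, which counts as level, and end minus start of compound Q comes to 0.0 kcal/mol, and the two count as level. The barriers rise in the order compound R, compound P, compound Q. The end of compound R lies at 0.0 kcal/mol against the start, which counts as level. These molecules differ in more than the groups next to the axis.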